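`C/[N+:10]([CH2-:2])=[CH:3]/[C:7](C)=O.OC[C:9]#[CH:1]>>C[N:10]1[CH2:2][CH:1]=[C:9](CO)[C@@H:3]1[C:7](C)=O`

`C/[N+:10]([CH2-:2])=[CH:3]/[C:7](C)=[O:6].Br[C:9]#[CH:1]>>C[N:10]1[CH2:2][CH:1]=[C:9](Br)[C@H:3]1[C:7](C)=[O:6]`

One class holds both reactions shown: taken from left to right as drawn, either one is a 1,3-dipolar cycloaddition of an azomethine ylide to an alkyne.

The hydroxymethyl member and the bromo member share one azomethine ylide on the left-hand side and one ring skeleton on the right-hand side. In that ylide, N10 carries a methyl group, a double bond to C3 and a single bond to C2. C2 is the methylene end with the formal negative charge, N10 has the formal positive charge, and C3 bears an acetyl group through C7. Beside the ylide stands a terminal alkyne, with C1 as the end carrying hydrogen and C9 as the substituted end. The right-hand side of each reaction is one neutral molecule, a five-membered ring with one nitrogen. It has two bonds that the left-hand side has not: C3-C9 and C2-C1. No link between atoms is gone outright: the triple bond C9-C1 is a double bond in the ring, and the double bond at N10 is a single bond. The one changed group stands on C9: the hydroxymethyl group in the hydroxymethyl member, the bromine atom in the bromo member. On the left-hand side it sits on an alkyne carbon, on the right-hand side on a ring carbon, and on both sides directly on an atom whose bonds change.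

Either member's reaction energy is a difference between the separate, relaxed molecules of the two sides: right-hand side less left-hand side; the level B3LYP-D3(BJ)/def2-SVP and electronic energy are common to the four reaction energies; two reaction energies within 1.0 kcal/mol of each other are too close to call; otherwise the more negative one is named as the lower; the same structures, those optimised in the gas phase, are used in both media.

In the gas phase, -74.8 kcal/mol is computed as the reaction energy of the hydroxymethyl member, -75.0 kcal/mol as that of the bromo member; with a difference of 0.2 kcal/mol no lower member is named.

For the reaction energy in a conductor-like polarizable continuum model of toluene the calculation returns -70.8 kcal/mol for the hydroxymethyl member and -72.1 kcal/mol for the bromo member, so that the bromo member lies 1.3 kcal/mol lower.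

Run the bromo member's reaction forwards and the hydroxymethyl member's backwards, on paper: the energy of that exchange is the bromo member's reaction energy less the hydroxymethyl member's.

Putting the conductor-like model of toluene in place of the gas phase shifts the hydroxymethyl member's reaction energy by +4.0 kcal/mol and the bromo member's by +2.9 kcal/mol; the difference reads -0.2 kcal/mol in the gas phase and -1.3 kcal/mol in the conductor-like model of toluene and so changes by 1.1 kcal/mol.

The count for this class covers 545 pairs built from 374 reactions: a reaction energy shifts by 2.3 kcal/mol in the median, a difference by 0.4 kcal/mol (sizes only); eight in ten differences change by 0.8 kcal/mol at most; ranking is possible in the gas phase for 468 pairs: in the conductor-like model of toluene the ranking comes out the same in 462, opposite in none, too close to call in 6; this pair is one of the pairs counted for the class.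

On a further pair from this class, the difference in the gas phase is kept as the estimate in the conductor-like model of toluene, with 0.8 kcal/mol either way covering eight cases out of ten; in 462 of the 468 ranked pairs the lower member stays the same; a difference changes by 0.4 kcal/mol in the median, a reaction energy on its own shifts by 2.3 kcal/mol: at least twice as much; agreement between the two settings is counted; the accuracy of the continuum model is a separate matter.

This pair's own difference changes by 1.1 kcal/mol between the two settings, outside the rule's 0.8 kcal/mol; in the gas phase no lower member can be named, while in the conductor-like model of toluene the bromo member lies lower.

How often such an estimate holds was counted on some computed cases of the class; for further cases it may hold less often.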